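Which groups sit on the reacting atoms? The step as drawn is `C[N+:7](C)([CH2-:8])[CH2:9][CH:3](C)C>>C[N:7](C)[CH3:8].C[C:3](C)=[CH2:9]`. N7 bears two methyl groups, C8 and C9. C3, bonded to C9, bears two methyl groups and H3.

The step drawn here, read from left to right, is an alpha',beta elimination of a free ammonium ylide over five centres, the ylide carbon taking the beta hydrogen, giving an alkene and a tertiary amine.

What stands on each side? The reactant `[CH2-:8][N+:7](C)(C)[CH2:9][CH:3](C)C` is one molecule, with a formal positive charge on N7 and a formal negative charge on C8. The product side holds two molecules, and neither carries a formal charge. The tertiary amine `C[N:7](C)[CH3:8]` has N7 with three methyl groups, one of them C8. The alkene `[CH2:9]=[C:3](C)C` has C3 with two methyl groups and C9 as its methylene end.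

Which bonds change? H3 passes from C3 to C8: H3-C8 forms and H3-C3 breaks. C9-N7 breaks as well. C3-C9 rises to a double bond.

Electronic energies in the gas phase are used throughout; reaction energies are differences between the separate, relaxed molecules of the two sides; both levels are run on one set of geometries, from B3LYP-D3(BJ)/def2-SVP.

At B3LYP-D3(BJ)/def2-SVP this step's reaction energy is -45.8 kcal/mol; at B3LYP-D3(BJ)/def2-TZVP it is -47.2 kcal/mol, a shift of -1.4 kcal/mol.

Over 35 counted steps of this class, shifts run from -3.3 kcal/mol to -1.0 kcal/mol in eight cases of ten, with a median of -2.2 kcal/mol; among those counted, this step lies inside that span.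

For a further step of this class, the class's rule gives that step's reaction energy at B3LYP-D3(BJ)/def2-TZVP as the one at B3LYP-D3(BJ)/def2-SVP less 2.2 kcal/mol; 1.2 kcal/mol is the margin, that span's farthest reach from its median; such a margin covers the move from one level to the other and says nothing of the error left at the second; a margin of more than half the median (1.2 kcal/mol on 2.2 kcal/mol) leaves the sign of the shift settled in eight cases of ten and its size open between -3.3 kcal/mol and -1.0 kcal/mol: what carries over is which way, not how far.

Worked on this step, -45.8 kcal/mol less 2.2 kcal/mol makes -48.0 kcal/mol; the value computed at B3LYP-D3(BJ)/def2-TZVP is -47.2 kcal/mol, 0.8 kcal/mol away, inside the margin; taken over unchanged, the value at B3LYP-D3(BJ)/def2-SVP would lie 1.4 kcal/mol from the one at B3LYP-D3(BJ)/def2-TZVP.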